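`C[C:1](=O)[C:9]1(C2CC2)[CH:5]=[CH:8][CH:6]=[CH:3]1>>C[C:1](=O)[C@H:5]1[C:9](C2CC2)=[CH:3][CH:6]=[CH:8]1`

`COC(=O)C[C:9]1([C:1](C)=O)[CH:5]=[CH:8][CH:6]=[CH:3]1>>COC(=O)C[C:9]1=[CH:3][CH:6]=[CH:8][C@@H:5]1[C:1](C)=O`

As drawn, from left to right, either reaction is a [1,5]-sigmatropic shift of an acyl group around a cyclopentadiene ring.

What stays the same in both reactions is the migrating acetyl group and the ring that carries it. Each reactant is a cyclopentadiene, a ring of five carbons with one saturated ring carbon that bears two substituents. In the cyclopropyl member and the (methoxycarbonyl)methyl member alike, that saturated carbon is C9, joined in the ring to C5 and C3, and it holds the acetyl group through the carbonyl carbon C1. The ring double bonds of each reactant are C5-C8 and C6-C3, linked by the single bond C8-C6. In each reaction the bond C1-C5 forms and the bond C1-C9 breaks, which carries the acetyl group from C9 to its ring neighbour C5. Within the ring, C9-C3 and C8-C6 rise to double bonds, and C5-C8 and C6-C3 drop to single bonds. The one group that is changed is the second substituent on C9: a cyclopropyl ring in one member, and in the other a methylene group carrying a methyl ester. It sits directly on C9, an atom that loses a bond, and remains there in the product. Each product is again a cyclopentadiene, in which C5 is the saturated ring carbon, bearing hydrogen and the acetyl group, and C9 is a doubly bonded ring carbon.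

The numbers compared are electronic energies in the gas phase; the two barriers have the same kind of zero: the reactant at its lowest located minimum; which barrier is the lower is said only for gaps over 1.0 kcal/mol; the energies at both levels rest on the geometries optimised at B3LYP-D3(BJ)/def2-SVP.

For the cyclopropyl member the barrier at B3LYP-D3(BJ)/def2-SVP is 18.4 kcal/mol, for the (methoxycarbonyl)methyl member it is 20.3 kcal/mol; the gap is 1.9 kcal/mol, and the lower barrier is the cyclopropyl member's.

At ωB97M-V/def2-TZVP, the cyclopropyl member has a barrier of 21.2 kcal/mol and the (methoxycarbonyl)methyl member one of 23.0 kcal/mol: the cyclopropyl member has the lower barrier, by 1.8 kcal/mol.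

Set against B3LYP-D3(BJ)/def2-SVP, ωB97M-V/def2-TZVP moves the cyclopropyl member's barrier by +2.8 kcal/mol and the (methoxycarbonyl)methyl member's by +2.7 kcal/mol; the gap, the (methoxycarbonyl)methyl member's barrier less the cyclopropyl member's, goes from +1.9 kcal/mol to +1.8 kcal/mol: a move of 0.1 kcal/mol.

With 119 pairs of 98 reactions of this class counted, 1.3 kcal/mol is the median size of a barrier's move and 0.4 kcal/mol that of a gap's; eight of ten gaps move by 0.8 kcal/mol or less; of the 33 pairs with a called gap at B3LYP-D3(BJ)/def2-SVP the order is the same at ωB97M-V/def2-TZVP for 23, the other way round for none and too close to call for 10; the class's count takes in this pair too.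

Where a further pair of the class comes in, what the gap is at B3LYP-D3(BJ)/def2-SVP serves as the estimate at ωB97M-V/def2-TZVP, and eight of ten stay within 0.8 kcal/mol of that; a single barrier is another matter: its median move, 1.3 kcal/mol, is at least twice the gap's, 0.4 kcal/mol; what is counted is what the change of level does to a pair's gap, not the error of either level.

Worked on this pair: a move of 0.1 kcal/mol, within the allowance of 0.8 kcal/mol; the cyclopropyl member has the lower barrier at B3LYP-D3(BJ)/def2-SVP and at ωB97M-V/def2-TZVP alike: the order holds.

How often such an estimate holds was counted on some computed cases of the class; for further cases it may hold less often.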